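When `Cl[C:9]#[N+:8][N-:5]c1ccccc1` meets `c1cncc([C:2]#[CH:6])c1`, which ring bonds can form, and what barrier does each way of joining the two molecules have?

Both paths start from these same two molecules, and both end in a five-membered ring. In the first molecule a chain of three atoms carries the reaction: C9 bears the chlorine, N8 stands in the middle with a formal positive charge, and N5 bears the phenyl ring and a formal negative charge. C9 and N8 share a triple bond. In the second molecule C2 and C6 share a triple bond; C2 bears the pyridine ring and C6 bears a hydrogen. Each path joins C9 and N5, the two ends of the chain, to these two carbons. Two bonds form on each path, and N8 and N5 stand side by side in the new ring.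

The fork lies in which carbon goes to which end of the chain. The substituted carbon at nitrogen path is `Cl[C:9]#[N+:8][N-:5]c1ccccc1.c1cncc([C:2]#[CH:6])c1>>Cl[c:9]1[n:8][n:5](-c2ccccc2)[c:2](-c2cccnc2)[cH:6]1`. Here C2, the carbon with the pyridine ring, bonds to N5, and C6 bonds to C9. Its product, `Clc1cc(-c2cccnc2)n(-c2ccccc2)n1`, has the pyridine ring on the ring carbon beside the nitrogen with the phenyl ring. The substituted carbon at carbon path is `Cl[C:9]#[N+:8][N-:5]c1ccccc1.c1cncc([C:2]#[CH:6])c1>>Cl[c:9]1[n:8][n:5](-c2ccccc2)[cH:6][c:2]1-c1cccnc1`. Here C2 bonds to C9, and C6 bonds to N5. Its product, `Clc1nn(-c2ccccc2)cc1-c1cccnc1`, has the pyridine ring on the ring carbon beside the carbon with the chlorine.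

Three questions are open. How far apart do the new partners stand at each transition state? How high is each barrier? What sets the two transition states apart?

Take the substituted carbon at nitrogen path, where the reacting atoms form a ring of five atoms at the transition state. The optimised structure shows C9-C6 at 2.35 Å and N5-C2 at 2.72 Å at the transition state of the substituted carbon at nitrogen path. The substituted carbon at carbon path also has a ring of five reacting atoms at its transition state. Its optimised structure shows C9-C2 at 2.38 Å and N5-C6 at 2.43 Å at the transition state of the substituted carbon at carbon path.

Energies come next. Unless something else is named, an energy here is an electronic energy at ωB97M-V/def2-TZVP on geometries from B3LYP-D3(BJ)/def2-SVP in the gas phase and a barrier is counted from the separated molecules. How high is each barrier? From the substituted carbon at nitrogen path to the substituted carbon at carbon path the barrier in electronic energy above the separated molecules at ωB97M-V/def2-TZVP//B3LYP-D3(BJ)/def2-SVP in the gas phase goes up by 3.0 kcal/mol, from 2.4 kcal/mol to 5.4 kcal/mol. For the fork in question, the substituted carbon at nitrogen path is favoured over the substituted carbon at carbon path, of the paths computed. And what of the two products? The reaction energy in electronic energy between the separate, relaxed molecules of the two sides at ωB97M-V/def2-TZVP//B3LYP-D3(BJ)/def2-SVP in the gas phase on the substituted carbon at nitrogen path, -116.0 kcal/mol, and that on the substituted carbon at carbon path, -116.4 kcal/mol, are about the same.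

What sets the two transition states apart? One question is where they stand on their paths. The transition state is early in both paths. How far have the forming bonds come in bond order? The bond orders are of Wiberg's kind, in the IAO basis, at B3LYP-D3(BJ)/def2-SVP. The mean share of their change in bond order that the two forming bonds have made at the transition state of the substituted carbon at nitrogen path, 11%, and that at the transition state of the substituted carbon at carbon path, 14%, are about the same. How evenly do the two forming bonds of each path share that change? The synchronicity at the transition state of the substituted carbon at nitrogen path, 0.66, is smaller than that at the transition state of the substituted carbon at carbon path, 0.94. The pair on the substituted carbon at carbon path can be set against each other directly. At the transition state of the substituted carbon at carbon path, C9-C2 and N5-C6 are about equally far along.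

One comparison remains, with the method behind the geometries. The barrier in electronic energy above the separated molecules at B3LYP-D3(BJ)/def2-SVP in the gas phase on the substituted carbon at nitrogen path, -2.7 kcal/mol, is lower than that on the substituted carbon at carbon path, 1.6 kcal/mol.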